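Notes to self on the peracid oxygen transfer to the methoxy enal. What the forecaster could see: the drawn structures of both molecules and both products, the bonds that change, the level and the medium. What it could not see: any calculated energy, length, bond order or charge.

The reaction as drawn is `CO/[CH:1]=[CH:10]/C=O.C[C:3](=[O:7])[O:2][OH:9]>>CO[C@@H:1]1[C@@H:10](C=O)[O:9]1.C[C:3]([OH:7])=[O:2]`. To fix names, partner A is `CO/[CH:1]=[CH:10]/C=O`, which bears C1 and C10, and partner B is `C[C:3](=[O:7])[O:2][OH:9]`, which bears O2, C3, H9, O7 and O9. Reading the drawing: O9 is the outer oxygen of the peroxide and carries H9. C1-O9 and C10-O9 form, and with the carbon-carbon bond already there a three-membered ring results. O9-O2 breaks and O9-H9 breaks. H9-O7 forms, so the other product is the carboxylic acid. C1 bears the methoxy group and C10 bears the formyl group.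

Now the forecast, cut down to what led to its guesses. The forecaster reasoned that the methoxy group on C1 should push density toward C10, and mistakenly supposed that the formyl group on C10 should pull it the other way, when in fact the pull runs in the same direction, out of the alkene and on into the carbonyl. It reasoned that the two effects would largely offset, so the alkene should react less readily than a plain enol ether yet more readily than an unactivated alkene. The forecaster thought that the s-cis shape would hardly touch the intrinsic barrier. It also assumed that the starting complex would be stabilised by a contact between the peracid hydroxyl group and the formyl oxygen. From these points the forecaster inferred its barrier. On geometry, the forecaster argued that developing positive charge would sit best on C1, so the bond from O9 to C10 should be the more advanced of the two carbon-oxygen bonds. The forecaster judged that the forming carbon-oxygen bonds would still be long and that the peroxide bond would be only moderately stretched. On where the saddle point lies, the forecaster concluded that it should be central.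

On to the calculation, geometry before energy. I start at the carbon with the formyl group, where the optimised saddle point has C10-O9 measuring 1.88 Å at the transition state. For this distance, the forecast of 2.00 Å for C10-O9 came out 0.12 Å too long, which counts as a hit. The finished epoxide has C10-O9 measuring 1.44 Å at the product end of the path. At the methoxy carbon the same structure shows C1-O9 measuring 2.38 Å at the transition state.

Next the peroxide bond. It starts as O9-O2 measuring 1.43 Å at the reactant end of the path, and the saddle point has O9-O2 measuring 1.92 Å at the transition state. The forecast of 1.86 Å for O9-O2 came out 0.06 Å too short, which counts as a hit.

The hydrogen is the remaining piece of the geometry: O9-H9 at the transition state, 1.02 Å, is shorter than H9-O7, 1.57 Å.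

How far has each bond come? A convention to note here: charges are IAO charges and bond orders are Wiberg bond orders in the IAO basis, at B3LYP-D3(BJ)/def2-SVP. On the carbon side, C10-O9 has made 48% of its change in bond order at the transition state, while C1-O9 has made 15% of its change in bond order. For the peroxide, O9-O2 has made 56% of its change in bond order. The hydrogen transfer is covered by two statements: O9-H9 has made 13% of its change in bond order, and H9-O7 has made 15% of its change in bond order. Over the whole set, on average the several forming and breaking bonds stand at 29% of their change in bond order. As to the position of the saddle point, the blind forecast that the transition state would be central does not hold: the transition state is early.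

One note on electron flow between the molecules: partner A has given up 0.41 e of charge at the transition state.

Energies come at the end. Convention for these notes: energies are given in electronic energy at PBE0-D3(BJ)/def2-TZVP//B3LYP-D3(BJ)/def2-SVP in the gas phase, unless something else is named, and a barrier is counted from the complex of the two partners. The split into distortion and interaction is counted from the separated molecules, and there the 4.1 kcal/mol of electronic energy to distort partner A, the 34.1 kcal/mol of electronic energy to distort partner B and the electronic interaction energy of -24.2 kcal/mol between them add up to the barrier of 14.0 kcal/mol in electronic energy above the separated molecules at B3LYP-D3(BJ)/def2-SVP in the gas phase. Across the whole step the calculation yields a reaction energy of -48.2 kcal/mol in electronic energy between the minima at the two ends of the path at PBE0-D3(BJ)/def2-TZVP//B3LYP-D3(BJ)/def2-SVP in the gas phase. From the complex, the climb to the saddle point is a barrier in electronic energy above the complex of the two partners at PBE0-D3(BJ)/def2-TZVP//B3LYP-D3(BJ)/def2-SVP in the gas phase that comes to 23.4 kcal/mol. With that number in place, the blind forecast of 15.0 kcal/mol for the barrier in electronic energy above the complex of the two partners at PBE0-D3(BJ)/def2-TZVP//B3LYP-D3(BJ)/def2-SVP in the gas phase came out 8.4 kcal/mol too low.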